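`CCC[C:4]1=[C:6](C(F)(F)F)[C@H:5]2CC[C@@H:2]1[C:1]2=[O:3]>>CCC[C:4]1=[CH:2]CC[CH:5]=[C:6]1C(F)(F)F.[C-:1]#[O+:3]`

`COC(OC)[C:4]1=[C:6](C(F)(F)F)[C@@H:5]2CC[C@H:2]1[C:1]2=[O:3]>>COC(OC)[C:4]1=[CH:2]CC[CH:5]=[C:6]1C(F)(F)F.[C-:1]#[O+:3]`

The pair shown is made of two reactions of a single class: from left to right as drawn, a cheletropic loss of carbon monoxide from a cyclic ketone to a diene each time.

The propyl member and the dimethoxymethyl member share one frame on the left-hand side: a six-membered ring of C2, C4, C6, C5 and two methylene carbons, with a double bond between C4 and C6, a trifluoromethyl group on C6, and the carbonyl carbon C1 bridging C2 and C5. Each left-hand side is a single molecule. Each right-hand side is two molecules: carbon monoxide, made of C1 and O3, and a six-membered ring of C2, C4, C6, C5 and the two methylene carbons, with no bridge across it.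

C5-C1 and C2-C1 are gone on the right-hand side, so C1 is bonded to O3 alone. C1-O3, a double bond on the left-hand side, is a triple bond in carbon monoxide. C5-C6 rises to a double bond. C4-C2 rises to a double bond. C6-C4 drops to a single bond, and it joins the two double bonds of the diene.

The one group that is changed is the group on C4: propyl in the propyl member, dimethoxymethyl in the dimethoxymethyl member. On both sides it stands on C4, an atom whose bonds change: C4 carries its double bond to C6 on the left-hand side and to C2 on the right-hand side. On the left-hand side, the group is also next to C2, one end of a bond that is gone on the right-hand side.

Which member has the lower, that is the more negative, reaction energy is said only for differences above 1.0 kcal/mol; the level B3LYP-D3(BJ)/def2-SVP and the gas phase are common to the four reaction energies; both reaction energies are defined alike: the difference between the separate, relaxed molecules of the two sides, with the left-hand side subtracted; reactants and products keep the structures optimised at B3LYP-D3(BJ)/def2-SVP, where their harmonic frequencies are computed as well; free energy is meant at 298.15 K, with each molecule as an ideal gas at 1 atm; one molecule ends as two in both reactions: translation and rotation are gained at the cost of vibration, a gain of entropy that the free energy counts and the electronic energy does not.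

In electronic energy, 12.3 kcal/mol is computed as the reaction energy of the propyl member, 11.1 kcal/mol as that of the dimethoxymethyl member; the dimethoxymethyl member's reaction energy is the lower of the two, by 1.2 kcal/mol.

The reaction energies in free energy are -1.8 kcal/mol (the propyl member) and -2.2 kcal/mol (the dimethoxymethyl member), 0.4 kcal/mol from each other: no lower member is named.

The difference, the dimethoxymethyl member's reaction energy less the propyl member's, is itself a reaction energy: that of a formal exchange, the dimethoxymethyl member's reaction run forwards and the propyl member's run backwards.

From electronic energy to free energy, -14.1 kcal/mol is the shift of the propyl member's reaction energy and -13.3 kcal/mol that of the dimethoxymethyl member's; the difference between the two changes by 0.8 kcal/mol, from -1.2 kcal/mol to -0.4 kcal/mol.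

For 320 pairs from 264 reactions of the class, this change of the kind of energy shifts a reaction energy by 14.8 kcal/mol and the difference within a pair by 0.3 kcal/mol, median sizes; in eight pairs out of ten the difference changes by at most 0.7 kcal/mol; 192 pairs can be ranked in electronic energy, and in free energy the ranking is unchanged in 163, reversed in none and lost, as too close, in 29; that count includes this pair.

Looking ahead to the next pair of this class, the difference in electronic energy is kept as the estimate in free energy, with 0.7 kcal/mol either way covering eight cases out of ten; the lower member stays the lower in 163 of 192 pairs that can be ranked; for a single reaction energy the median shift is 14.8 kcal/mol, two times the difference's 0.3 kcal/mol or more; what is measured is the change of the kind of energy, not the error of the harmonic treatment.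

This pair's own difference changes by 0.8 kcal/mol between the two settings, outside the rule's 0.7 kcal/mol; the ranking that can be given in electronic energy, with the dimethoxymethyl member lower, is too close to call in free energy.

How often such an estimate holds was counted on some computed cases of the class; for further cases it may hold less often.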